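Let us begin with what the forecaster could see: the two structures, the bonds that change, the level, the medium and the question. It could see no number from the calculation.

We put the step on the board: `CC(=O)[CH:3]=[N+:2]=[N-:7].c1coc(C[C:5]#[CH:1])n1>>CC(=O)[C@H:3]1[N:2]=[N:7][CH:1]=[C:5]1Cc1ncco1`. As drawn, from left to right, this step is a 1,3-dipolar cycloaddition of a diazo compound to an alkyne. Partner A is `CC(=O)[CH:3]=[N+:2]=[N-:7]`, which bears N2, C3 and N7, and partner B is `[CH:1]#[C:5]Cc1ncco1`, which bears C1 and C5. Reading the drawing, we find the acetyl group on C3, the methylene that leads to the oxazole ring on C5, and a hydrogen on C1. Two bonds form, C3-C5 and N7-C1, and the product has a ring of five atoms: C3, N2, N7, C1 and C5.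

From these structures the forecaster reasoned that the acetyl group would pull electron density out of C3 and weaken the dipole as a donor. It reasoned that the alkyne would be essentially unactivated, with only a methylene linked to an oxazole ring as a weak perturbation. The forecaster thought that C3 having to bond to the substituted carbon C5 would add to the cost. The forecaster concluded that these features would push the barrier up for this class. For the transition state the forecaster expected C3 to remain the more nucleophilic end of the dipole. The forecaster expected a tighter contact at C3-C5 than at N7-C1, and it reasoned that the substituent on C5 would stretch C3-C5 slightly. The forecaster pictured the alkyne as only starting to bend and both new bonds as still short of their final lengths. It judged that the height of the barrier would place the transition state at the centre of the path.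

Now we turn to the calculation. The level is ωB97M-V/def2-TZVP//B3LYP-D3(BJ)/def2-SVP in the gas phase, the energies are given in electronic energy and a barrier is counted from the complex of the two partners, unless something else is named. It locates a saddle point with a single imaginary frequency of 492i cm-1, and the path has a single stage.

Let us ask what the partners pay to reach that shape and what they get back. The 21.5 kcal/mol of electronic energy to distort partner A, the 12.3 kcal/mol of electronic energy to distort partner B and the electronic interaction energy of -22.5 kcal/mol between them add up to the barrier of 11.3 kcal/mol in electronic energy above the separated molecules at B3LYP-D3(BJ)/def2-SVP in the gas phase. The same saddle point carries a 22.1 kcal/mol barrier above the complex of the two partners, in electronic energy at B3LYP-D3(BJ)/def2-SVP in the gas phase. One caution: in a basis of this size each partner borrows the other's basis functions once the two are close, which lowers the complex and the transition state by a few kcal/mol against the separated molecules (basis-set superposition). The electronic distortion energy of partner B at B3LYP-D3(BJ)/def2-SVP in the gas phase, 12.3 kcal/mol, is smaller than that of partner A, 21.5 kcal/mol. Now the climb that we carry forward comes out as a 23.7 kcal/mol barrier above the complex of the two partners, in electronic energy at ωB97M-V/def2-TZVP//B3LYP-D3(BJ)/def2-SVP in the gas phase. The blind forecast of 21.0 kcal/mol for the barrier in electronic energy above the complex of the two partners at ωB97M-V/def2-TZVP//B3LYP-D3(BJ)/def2-SVP in the gas phase lies 2.7 kcal/mol under the calculated value.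

The whole step comes to a reaction energy of -45.8 kcal/mol between the minima at the two ends of the path, in electronic energy at ωB97M-V/def2-TZVP//B3LYP-D3(BJ)/def2-SVP in the gas phase. Next the frontier orbitals of the two partners. The gap from the HOMO of partner B to the LUMO of partner A at B3LYP-D3(BJ)/def2-SVP, 4.7 eV, is smaller than the gap from the HOMO of partner A to the LUMO of partner B at B3LYP-D3(BJ)/def2-SVP, 6.5 eV.

We go back to the saddle point and look at the two new contacts. The optimised structure has C3-C5 measuring 2.24 Å at the transition state. The forecast of 2.25 Å for C3-C5 is 0.01 Å longer than the calculated value and counts as a hit. At the nitrogen end, the saddle point has N7-C1 measuring 2.21 Å. The forecast of 2.45 Å for N7-C1 is 0.24 Å longer than the calculated value. For comparison we write beside them C3-C5 measuring 1.49 Å at the product end of the path and N7-C1 measuring 1.42 Å. We also look at the imaginary mode, where C3-C5 makes up 59% of the stretching of the two forming bonds in the imaginary mode and N7-C1 makes up 41% of the stretching of the two forming bonds in the imaginary mode.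

Bond orders are Wiberg bond orders in the IAO basis and charges are IAO charges, at B3LYP-D3(BJ)/def2-SVP. How far have the bonds come? The bond order of C3-C5 at the transition state, 0.30, and that of N7-C1, 0.31, are about the same. Inside the partners we read a bond order of 1.26 for C3-N2 at the transition state, a bond order of 2.53 for C5-C1 and a bond order of 2.28 for N2-N7. Partner A has given up 0.04 e of charge at the transition state, and partner B has taken up 0.04 e of charge at the transition state. C3-C5 has made 29% of its change in bond order at the transition state, and N7-C1 has made 28% of its change in bond order. At the transition state, C3-C5 and N7-C1 are about equally far along, with a synchronicity of 0.97 at the transition state. The two forming bonds have made 29% of their change in bond order on average at the transition state. On the look of the transition state: the blind forecast that the transition state would be central does not hold: the transition state is early.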